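`C[C:3]1(C)[CH2:4][N:6](c2ccc(Cl)cc2)[C:5]1=O`

You have a four-membered ring in front of you, so walk round it atom by atom. C3 carries two methyl groups and is bonded to C4, a methylene carbon, and to C5, the carbonyl carbon. N6 closes the ring between C4 and C5, and it carries a phenyl ring with a chlorine para to the nitrogen. C4 carries two hydrogens besides its ring bonds, and C3 carries no hydrogen at all. C5 has no hydrogen either: its ring bonds go to C3 and N6, and its double bond goes to oxygen. Here is the step as drawn: `C[C:3]1(C)[CH2:4][N:6](c2ccc(Cl)cc2)[C:5]1=O>>C[C:3](C)=[CH2:4].O=[C:5]=[N:6]c1ccc(Cl)cc1`. As drawn, from left to right, this step is a [2+2] cycloreversion of a beta-lactam to an alkene and an isocyanate.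

Now read the two sides against each other. On the right the alkene `[CH2:4]=[C:3](C)C` keeps the two methyl groups on C3, and the isocyanate `O=[C:5]=[N:6]c1ccc(Cl)cc1` keeps the chlorinated ring on N6. Two bonds break, C3-C5 and C4-N6. These two bonds share no atom, so they are opposite sides of the ring. C3-C4 rises to a double bond, and N6-C5 rises to a double bond. The carbonyl oxygen stays on C5.

Some ground rules for the numbers: energies are given in electronic energy at B3LYP-D3(BJ)/def2-SVP in the gas phase and a barrier is counted from the minimum at the reactant end of the path, unless something else is named. Also, charges are IAO charges and bond orders are Wiberg bond orders in the IAO basis. The drawing leaves open where the transition state lies, how high it stands, and how the two breaking bonds share out their change. Take those one at a time along the path. The path has a single stage.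

Put your finger on C3-C5 and C4-N6: at 2% of the stretch of the path in which the bonds change, the electronic energy at B3LYP-D3(BJ)/def2-SVP in the gas phase is 25.4 kcal/mol above the minimum at the reactant end of the path, with C3-C5 at 1.53 Å (bond order 0.90), C4-N6 at 1.71 Å (0.88).

Where does the transition state lie? The transition state lies at 65% of the stretch of the path in which the bonds change. And what do you find at C3-C5 and C4-N6 there? At 65% of the stretch of the path in which the bonds change, the electronic energy at B3LYP-D3(BJ)/def2-SVP in the gas phase is 57.5 kcal/mol above the minimum at the reactant end of the path, with C3-C5 at 1.90 Å (bond order 0.44), C4-N6 at 2.25 Å (0.21). Judged by how far the bond changes have come at the transition state, 65% on average (under 40% early, over 60% late), the transition state is late; the per cent of the stretch says where it lies on the way, which is another measure.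

How high is the barrier, then? The climb comes out as a barrier that comes to 57.5 kcal/mol in electronic energy above the minimum at the reactant end of the path at B3LYP-D3(BJ)/def2-SVP in the gas phase. Beside it stands a barrier that comes to 60.3 kcal/mol in electronic energy above the minimum at the reactant end of the path at ωB97M-V/def2-TZVP//B3LYP-D3(BJ)/def2-SVP in the gas phase.

Do C3-C5 and C4-N6 change together, or one after the other? Along the path C3-C5 lags behind C4-N6. For each bond on the path, C4-N6 has made half of its change by 48% of the stretch of the path in which the bonds change, and C3-C5 has made half of its change by 65% of that stretch.

Now return to C3-C5 and C4-N6 once more: at 98% of the stretch of the path in which the bonds change, the electronic energy at B3LYP-D3(BJ)/def2-SVP in the gas phase is 44.2 kcal/mol above the minimum at the reactant end of the path, with C3-C5 at 2.30 Å (bond order 0.09), C4-N6 at 2.43 Å (0.01). From the point at 98% of that stretch the energy has 30.8 kcal/mol yet to fall to the minimum at the product end of the path. The calculation gives a reaction energy that comes to 13.4 kcal/mol in electronic energy between the minima at the two ends of the path at B3LYP-D3(BJ)/def2-SVP in the gas phase.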